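Trust nothing yet but the drawing, and read the drawing with care. The step as drawn is `FC(F)(F)[C:9]#[N+:4][O-:8].COC[C:7]#[N:5]>>COC[c:7]1[o:8][n:4][c:9](C(F)(F)F)[n:5]1`. On the left, `FC(F)(F)[C:9]#[N+:4][O-:8]` has C9 carrying the trifluoromethyl group; C9 is triply bonded to N4, which bears the formal positive charge, and N4 is joined to O8, which bears the formal negative charge. Next to it, `COC[C:7]#[N:5]` has C7 carrying a methylene group with a methoxy group on it, and C7 is triply bonded to N5.

On the right stands `COC[c:7]1[o:8][n:4][c:9](C(F)(F)F)[n:5]1`. C7 still carries the methylene group with its methoxy group, C9 still carries the trifluoromethyl group, and neither N4 nor O8 has a formal charge left. Two new bonds are demanded by this drawing: C9-N5 forms and O8-C7 forms. Around the ring of five atoms the sequence runs C7, O8, N4, C9, N5, and back to C7. C9-N4 and N5-C7 are triple bonds on the left and ring bonds on the right; N4-O8 stands in the ring as well.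

As drawn, from left to right, this step is a 1,3-dipolar cycloaddition of a nitrile oxide to a nitrile.

Two conventions govern all the numbers. Barriers are counted from the complex of the two partners; unless something else is named they are given in electronic energy, in the gas phase, at B3LYP-D3(BJ)/def2-SVP. By bond order is meant the Wiberg bond order in the IAO basis.

How far apart are C9 and N5, and O8 and C7, at the opening of the stretch? In the calculation, 3% into the stretch of the path in which the bonds change, the electronic energy at B3LYP-D3(BJ)/def2-SVP in the gas phase stands at 10.2 kcal/mol above the complex of the two partners; C9-N5 is 2.30 Å long (bond order 0.09), O8-C7 is 2.60 Å long (0.06).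

Where does the transition state lie? The transition state comes at 27% of the stretch of the path in which the bonds change. And how far have C9-N5 and O8-C7 come by that measure of bond order? The two forming bonds have made 21% of their change in bond order at the transition state, on average: by that measure (under 40% early, over 60% late) it is early; where it lies on the way, in per cent of the stretch, is another measure.

How high is that saddle point? The calculation puts the climb at a barrier of 15.2 kcal/mol in electronic energy above the complex of the two partners at B3LYP-D3(BJ)/def2-SVP in the gas phase. Beside it stands a barrier of 17.2 kcal/mol in electronic energy above the complex of the two partners at ωB97M-V/def2-TZVP//B3LYP-D3(BJ)/def2-SVP in the gas phase.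

The path has a single stage.

Do C9-N5 and O8-C7 change together, or one after the other? Along the path C9-N5 changes before O8-C7. By how wide a margin along the stretch? C9-N5 is half changed at 42% of the stretch of the path in which the bonds change, and O8-C7 is half changed at 67% of that stretch.

What do C9-N5 and O8-C7 look like on the far side of the saddle point? 76% into the stretch of the path in which the bonds change, the electronic energy at B3LYP-D3(BJ)/def2-SVP in the gas phase stands at 17.2 kcal/mol below the complex of the two partners; C9-N5 is 1.43 Å long (bond order 1.08), O8-C7 is 1.82 Å long (0.70).

At 76% of that stretch the path is not yet at its end: the energy there lies 34.3 kcal/mol above the minimum at the product end of the path. The calculation gives a reaction energy of -51.5 kcal/mol in electronic energy between the minima at the two ends of the path at B3LYP-D3(BJ)/def2-SVP in the gas phase.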